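`CC(=O)/[CH:8]=[N+:9](/C)[O-:6].CC(=O)O[CH:3]=[CH2:4]`

I see two barriers quoted for one saddle point of this step: how far apart do they stand, and what margin do I keep on a further step of its class?

Start with the ring of atoms in which the bonds change, the five reacting atoms C8, N9, O6, C3 and C4 at the saddle point, and read them off the reaction as drawn: `CC(=O)/[CH:8]=[N+:9](/C)[O-:6].CC(=O)O[CH:3]=[CH2:4]>>CC(=O)O[C@@H:3]1[O:6][N:9](C)[C@@H:8](C(C)=O)[CH2:4]1`. As drawn, from left to right, this step is a 1,3-dipolar cycloaddition of a nitrone to an alkene. The nitrone holds the chain C8, N9, O6. C8 bears one hydrogen and an acetyl group and is double-bonded to N9; N9 bears a methyl group and a formal positive charge; O6 bears a formal negative charge. In the alkene, C3 bears one hydrogen and the acetoxy group and is double-bonded to C4, a methylene end. Two bonds form, C8-C4 and O6-C3, joining the ends of the chain to the two alkene carbons. C8-N9 drops to a single bond, and C4-C3 drops to a single bond. The product holds a five-membered ring with a neutral N9; C8 now bears the acetyl group, one hydrogen and C4, C3 bears the acetoxy group, one hydrogen and O6, and C4 is a ring methylene. The saddle point of this step is endo with respect to the acetoxy group and s-trans at the acetyl carbonyl on C8.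

Both barriers count from the separated molecules, at B3LYP-D3(BJ)/def2-SVP, with geometries and harmonic frequencies of that level, as ideal gases at 298.15 K and 1 atm each; in this class two molecules meet at the saddle point. A free energy of activation holds more than the electronic barrier: the changes in zero-point energy and thermal enthalpy, and the entropy change times minus the temperature. This step's barrier is 10.3 kcal/mol in electronic energy and 25.3 kcal/mol in free energy: a correction of +15.0 kcal/mol. Taken alone the entropy term amounts to +14.2 kcal/mol; joining two freely moving molecules into one unit at the saddle point trades translation and rotation for vibration. In the 318 steps counted for this class the median correction is +14.6 kcal/mol, four in five from +13.6 kcal/mol to +15.5 kcal/mol; this step's correction lies inside that range. Adding 14.6 kcal/mol to the electronic barrier of each of these steps gave the one in free energy to within 1.0 kcal/mol in at least four cases in five: the margin to keep. 10.3 kcal/mol plus 14.6 kcal/mol makes 24.9 kcal/mol; computed: 25.3 kcal/mol; the gap, 0.4 kcal/mol, lies inside the margin.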